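The reactant `C[CH2:3][C:2]1(O)[O:4][C:8]1(C)[N:5]=[CH2:9]` holds a three-membered ring of C2, O4 and C8. C2 carries a hydroxyl group and an ethyl group, and C3 is the ethyl carbon joined to C2. C8 carries a methyl group and the nitrogen N5, which is drawn with a double bond to the terminal methylene carbon C9.

What has to happen on the way to `C[CH2:3][CH2:9]/[N:5]=[C:8](/C)[C:2](O)=[O:4]`? C9-C3 forms. C3-C2 breaks, and C8-O4 breaks, so the small ring is gone. C2-O4 rises to a double bond, which makes C2 the carbon of a carboxylic acid group. C8-N5 rises to a double bond, and C9-N5 drops to a single bond. The reacting atoms C2, C3, C9, N5, C8 and O4 make up a ring of six atoms at the transition state.

Which bond should give way at the start? The forecaster reasoned that the ring bond from C8 to O4 would be the weakest link. It thought that the hydroxyl group on C2 would assist the opening, and that the methyl group and the nitrogen on C8 would stabilise positive character growing at C8. The forecaster judged the move of the ethyl group to be the harder part, since an alkyl group should migrate poorly and C9 should be only a weak electrophile. From this it expected the ring to open before C3 left C2, and it expected the path to run in two stages through a single transition state.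

How far along should the transition state lie, and how high? The forecaster thought that the energy released by the reaction would pull the transition state toward the middle of the path. It expected a barrier that the weak ring bond would keep in check.

Two conventions come before the numbers. For the energies, the level is B3LYP-D3(BJ)/def2-SVP in the gas phase and the energies are given in electronic energy, unless something else is named; a barrier is counted from the minimum at the reactant end of the path. For the bonds, charges are IAO charges and bond orders are Wiberg bond orders in the IAO basis.

The place to look at on the reactant side of the path is the small ring, with the ethyl group beside it: 25% into the stretch of the path in which the bonds change, the electronic energy at B3LYP-D3(BJ)/def2-SVP in the gas phase stands at 22.2 kcal/mol above the minimum at the reactant end of the path; C9-C3 is 2.86 Å long (bond order 0.01), C3-C2 is 1.54 Å long (0.95), C8-O4 is 1.99 Å long (0.44).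

Now the sequence of the two breaking bonds. The blind forecast that C8-O4 would change before C3-C2 along the path holds: along the path C3-C2 lags behind C8-O4.

Where does the new carbon-carbon bond stand in this sequence? In the calculation, along the path C9-C3 lags behind C8-O4.

Does the path fall into separate parts? The blind forecast that the path would run in two stages does not hold: along the path the bonds change in one stage.

The top of the path comes next: the transition state comes at 69% of the stretch of the path in which the bonds change. As to its character, the blind forecast that the transition state would be central holds: judged by how far the bond changes have come, the transition state is central.

How high is that top? The climb comes out as a 52.1 kcal/mol barrier in electronic energy above the minimum at the reactant end of the path at B3LYP-D3(BJ)/def2-SVP in the gas phase. On the same geometries, the second level yields a 59.0 kcal/mol barrier in electronic energy above the minimum at the reactant end of the path at ωB97M-V/def2-TZVP//B3LYP-D3(BJ)/def2-SVP in the gas phase. Against the path's own value, the blind forecast of 33.0 kcal/mol for the barrier in electronic energy above the minimum at the reactant end of the path at B3LYP-D3(BJ)/def2-SVP in the gas phase was 19.1 kcal/mol too low.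

What remains is the product end, where the atoms to look at are C3 and its two carbon neighbours, C9 and C2: 98% into the stretch of the path in which the bonds change, the electronic energy at B3LYP-D3(BJ)/def2-SVP in the gas phase stands at 11.1 kcal/mol above the minimum at the reactant end of the path; C9-C3 is 1.86 Å long (bond order 0.90), C3-C2 is 2.34 Å long (0.05), C8-O4 is 2.34 Å long (0.06).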